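`C[Si](C)(C)c1cc[c:5]([C:6](=O)[N:7]=[N+:4]=[N-:3])cc1>>C[Si](C)(C)c1cc[c:5]([N:7]=[C:6]=O)cc1.[N:4]#[N:3]`

`O=C(c1cc[c:5]([C:6](=O)[N:7]=[N+:4]=[N-:3])cc1)C(F)(F)F>>[N:3]#[N:4].O=C(c1cc[c:5]([N:7]=[C:6]=O)cc1)C(F)(F)F`

Taken from left to right as drawn, the one reaction is a Curtius rearrangement and so is the other.

In both reactions the left-hand side is one molecule, a para-disubstituted benzene ring that carries an acyl azide group, and the right-hand side is two molecules, an aryl isocyanate and molecular nitrogen. The trimethylsilyl member and the trifluoroacetyl member carry the same labels: C5 is the ring carbon bearing the acyl azide group, C6 its carbonyl carbon, N7 the azide nitrogen on C6, N4 the central azide nitrogen and N3 the terminal one. On the right-hand side, C5 carries N7 directly: C5-N7 is a new bond. Two bonds of the left-hand side are gone: C5-C6, which joined the carbonyl carbon to the ring, and N7-N4, which joined the two outer azide nitrogens to N7. C6-N7 rises to a double bond, and N7, C6 and the oxygen on C6 make up the isocyanate group. N4 and N3 form a separate molecule, in which N4-N3 is a triple bond.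

The one group that is changed is the substituent on the ring carbon opposite C5. In the trimethylsilyl member that carbon bears the trimethylsilyl group, attached through silicon; in the trifluoroacetyl member it bears the trifluoroacetyl group, attached through its carbonyl carbon. This group stands para to the acyl azide group on the left-hand side and para to the isocyanate group on the right-hand side, three ring bonds from C5: it sits on no atom whose bonds change and on no ring carbon next to one.

Both reaction energies are defined alike: the difference between the separate, relaxed molecules of the two sides, with the left-hand side subtracted; what is compared throughout is the electronic reaction energy at B3LYP-D3(BJ)/def2-SVP; two reaction energies within 1.0 kcal/mol of each other are too close to call; otherwise the more negative one is named as the lower; structures are not part of the comparison: reactants and products are the gas-phase ones in both media.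

In the gas phase, -44.1 kcal/mol is computed as the reaction energy of the trimethylsilyl member, -46.0 kcal/mol as that of the trifluoroacetyl member; the two differ by 1.9 kcal/mol, with the trifluoroacetyl member the lower.

In a conductor-like polarizable continuum model of acetonitrile the reaction energy of the trimethylsilyl member is -43.3 kcal/mol and that of the trifluoroacetyl member -45.7 kcal/mol: the trifluoroacetyl member is lower in reaction energy by 2.4 kcal/mol.

The difference, the trifluoroacetyl member's reaction energy less the trimethylsilyl member's, is itself a reaction energy: that of a formal exchange, the trifluoroacetyl member's reaction run forwards and the trimethylsilyl member's run backwards.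

The shifts from the gas phase to the conductor-like model of acetonitrile are +0.8 kcal/mol (the trimethylsilyl member) and +0.3 kcal/mol (the trifluoroacetyl member); with its sign, the difference is -1.9 kcal/mol before and -2.4 kcal/mol after the change, 0.5 kcal/mol apart.

The count for this class covers 297 pairs built from 203 reactions: a pair's difference changes by a median of 0.4 kcal/mol, against 0.6 kcal/mol for a reaction energy alone, both as sizes; in eight pairs out of ten the change is 0.9 kcal/mol or less; a lower member can be named in the gas phase in 148 pairs: in the conductor-like model of acetonitrile the same member is lower in 124, the other in none, and the call is too close in 24; this pair is part of that count.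

For a pair of the class that was not counted, take the difference in the conductor-like model of acetonitrile to be its value in the gas phase: within 0.9 kcal/mol of that value eight times out of ten; the lower member stays the lower in 124 of 148 pairs that can be ranked; one reaction energy alone shifts by 0.6 kcal/mol in the median, more than the 0.4 kcal/mol of a difference but short of double; what is measured is the change of medium, not the error of the continuum model.

Held against that rule, this pair's difference changes by 0.5 kcal/mol, within the rule's 0.9 kcal/mol; the ranking is the same both times: the trifluoroacetyl member lies lower in the gas phase and in the conductor-like model of acetonitrile.

How often such an estimate holds was counted on some computed cases of the class; for further cases it may hold less often.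

B3LYP-D3(BJ)/def2-SVP puts the gas-phase reaction energies too high: on the same geometries ωB97M-V/def2-TZVP gives -53.1 kcal/mol for the trimethylsilyl member and -54.7 kcal/mol for the trifluoroacetyl member.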